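How high is the barrier of the step `Clc1cccc([C:9]#[N+:3][O-:7])c1.C/[CH:1]=[CH:2]/C=O>>C[C@@H:1]1[C:9](c2cccc(Cl)c2)=[N:3][O:7][C@H:2]1C=O`, how long are the forming bonds at its transition state, and where on the path does that transition state lie?

The forecaster could see these structures and the bonds that change, and it could see no number of the calculation. As drawn, from left to right, this step is a 1,3-dipolar cycloaddition of a nitrile oxide to an alkene. Partner A is `[O-:7][N+:3]#[C:9]c1cccc(Cl)c1`, which bears N3, O7 and C9, and partner B is `C/[CH:1]=[CH:2]/C=O`, which bears C1 and C2. In partner A, C9 carries the meta-chlorophenyl group and is bonded to N3, which is bonded to O7. In partner B, C1 bears the methyl group, C2 bears the aldehyde group, and C1-C2 is the double bond. Two bonds form, C9-C1 and O7-C2, so a ring of five atoms closes through C1, C9, N3, O7 and C2. C1-C2 drops to a single bond in that ring, and C9-N3 drops from a triple to a double bond.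

The forecaster reasoned that the carbon ends would interact more strongly than the oxygen end. It judged that oxygen would be the weaker partner and would form the weaker bond in the product. One would then expect C9-C1 to be the shorter forming bond at the transition state, and O7-C2 should stand appreciably longer. The forecaster thought that both bonds would still lie short of their product lengths, and it concluded that the transition state would be early. It reasoned that a strongly exothermic ring closure should point the same way. The forecaster assumed that aryl nitrile oxides would add readily to simple electron-poor alkenes at room temperature. It argued that a free energy counted from the complex would carry a penalty for organising two molecules. It expected further costs from the methyl group on C1 and from the s-cis arrangement.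

Now the calculation, item by item, beginning with the geometry. The path runs in one stage. At the transition state the reacting atoms form a ring of five atoms, and the arrangement is s-cis, with the oxygen of the aldehyde group on the same side of its bond to C2 as the double bond C1-C2.

The optimised structure has C9-C1 measuring 2.14 Å at the transition state; the forecast of 2.20 Å for C9-C1 turned out 0.06 Å too long, which counts as a hit. The other forming bond appears with O7-C2 measuring 2.38 Å; the forecast of 2.50 Å for O7-C2 turned out 0.12 Å too long, which counts as a hit. In the closed ring the path ends with C9-C1 measuring 1.52 Å at the product end of the path and O7-C2 measuring 1.44 Å.

How far has the bonding changed at that point? By bond order is meant the Wiberg bond order in the IAO basis, by charge the IAO charge, at B3LYP-D3(BJ)/def2-SVP. The reacting ends come next: O7 carries -0.36 e on O7 at the reactant end of the path, then -0.28 e on O7 at the transition state. C2 carries -0.21 e on C2 at the reactant end of the path, then -0.17 e on C2 at the transition state. C9 carries 0.00 e on C9 at the reactant end of the path, then 0.04 e on C9 at the transition state. C1 carries -0.05 e on C1 at the reactant end of the path, then -0.10 e on C1 at the transition state. Among the bonds present in the partners, the saddle point shows a C1-C2 bond order of 1.54, a C9-N3 bond order of 2.03 and an O7-N3 bond order of 1.43. The bond order of O7-C2 at the transition state, 0.19, is smaller than that of C9-C1, 0.34. Along the path O7-C2 lags behind C9-C1. C9-C1 has covered 34% of the way to its product bond order at the transition state, and O7-C2 has covered 20% of the way to its product bond order. The two forming bonds have made 27% of their change in bond order on average. The step has a synchronicity of 0.73 at the transition state. As for where the saddle point lies on the path, the blind forecast that the transition state would be early holds: the transition state is early.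

The remaining question is the height of the barrier. Unless something else is named, barriers are counted from the complex of the two partners and given in free energy (harmonic, 1 M), in the gas phase, at M06-2X/def2-TZVP//B3LYP-D3(BJ)/def2-SVP. Bringing each partner to its shape at the saddle point has a price: the electronic distortion energy of partner B at B3LYP-D3(BJ)/def2-SVP in the gas phase, 6.6 kcal/mol, is smaller than that of partner A, 18.2 kcal/mol. Against that price stands an electronic interaction energy of -17.0 kcal/mol between the two distorted partners at the transition state at B3LYP-D3(BJ)/def2-SVP in the gas phase. Over the whole step the calculation places a reaction energy that comes to -30.5 kcal/mol in free energy (harmonic, 1 M) between the minima at the two ends of the path at M06-2X/def2-TZVP//B3LYP-D3(BJ)/def2-SVP in the gas phase. From the separated molecules it reaches a barrier of 7.9 kcal/mol in electronic energy above the separated molecules at B3LYP-D3(BJ)/def2-SVP in the gas phase. The climb asked about comes out as a barrier of 23.8 kcal/mol in free energy (harmonic, 1 M) above the complex of the two partners at M06-2X/def2-TZVP//B3LYP-D3(BJ)/def2-SVP in the gas phase. The blind forecast of 16.5 kcal/mol for the barrier in free energy (harmonic, 1 M) above the complex of the two partners at M06-2X/def2-TZVP//B3LYP-D3(BJ)/def2-SVP in the gas phase turned out 7.3 kcal/mol too low.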